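Let us start with what stands on the board. The reactant is `CCCC(O)(O)C(N)=O`, and with labels it reads `C[CH2:9]CC(O)(O)[C:3](N)=[O:1]`. C3 is the carbonyl carbon of a primary amide: it carries the amino group and the double bond to O1. Next to C3 sits a carbon with two hydroxyl groups, then comes a methylene group, then C9. C9 is a secondary carbon that bears a methyl group and the hydrogen H9. The product is `CC1CC(O)(O)C1(N)O`, a four-membered carbon ring as drawn.

Which bonds must change? C9-C3 forms, and that is the bond that makes the ring. O1-H9 forms, while C9-H9 breaks. C3-O1 drops to a single bond, so the former carbonyl carbon ends up with an amino group and a hydroxyl group. At the transition state the reacting atoms C9, C3, O1 and H9 form a ring of four atoms.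

What would one expect from the structures alone? The forecaster reasoned that moving a hydrogen across four centres is orbitally awkward. It thought that this transfer should define the saddle point. The forecaster pictured C9-H9 stretching before C9-C3 became bond-like, and it expected the ring to shut afterwards. To the forecaster that meant a path in two stages, hydrogen migration and then ring closure, through one transition state. The forecaster judged that the product should itself lie high in energy, so it expected a transition state that is central. For the barrier, the forecaster argued that four-centre additions to a carbonyl group should be very costly, and it thought that closing a small ring would add to that.

Now we walk the path from the reactant end. We write two conventions on the board: barriers are counted from the minimum at the reactant end of the path; unless something else is named they are given in electronic energy, in the gas phase, at B3LYP-D3(BJ)/def2-SVP, and bond orders are Wiberg bond orders in the IAO basis.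

At the start of the stretch we look at where H9 stands between C9 and O1, and at the gap between the two carbons: at 3% of the stretch of the path in which the bonds change the electronic energy at B3LYP-D3(BJ)/def2-SVP in the gas phase is 34.8 kcal/mol above the minimum at the reactant end of the path, with C9-C3 at 2.46 Å (bond order 0.01), O1-H9 at 1.63 Å (0.07), C9-H9 at 1.13 Å (0.84).

How high is the top? At the saddle point we find an 86.7 kcal/mol barrier in electronic energy above the minimum at the reactant end of the path at B3LYP-D3(BJ)/def2-SVP in the gas phase. A single-point energy on the same geometry yields an 87.7 kcal/mol barrier in electronic energy above the minimum at the reactant end of the path at ωB97M-V/def2-TZVP//B3LYP-D3(BJ)/def2-SVP in the gas phase. On the height, then: the blind forecast of 70.0 kcal/mol for the barrier in electronic energy above the minimum at the reactant end of the path at B3LYP-D3(BJ)/def2-SVP in the gas phase was 16.7 kcal/mol too low.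

Where does that top sit among the bond changes? The transition state lies at 22% of the stretch of the path in which the bonds change. The blind forecast that the transition state would be central holds: judged by how far the bond changes have come, the transition state is central.

Next we ask about the two bonds to H9. In the calculation, along the path C9-H9 and O1-H9 change together. As to how the hydrogen's departure stands against the carbon-carbon bond, the blind forecast that C9-H9 would change before C9-C3 along the path has the numbers leaning its way: the bond orders at the two ends of the stretch put C9-H9 ahead, though it does not lead by enough on every measure for a firm call. Regarding the profile as a whole, the forecast that the path would run in two stages does not hold: the path has a single stage.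

Finally we go to the product end of the stretch, where the thing to look at is the carbon-carbon distance across the ring and what remains between C9 and H9: at 99% of the stretch of the path in which the bonds change the electronic energy at B3LYP-D3(BJ)/def2-SVP in the gas phase is 58.7 kcal/mol above the minimum at the reactant end of the path, with C9-C3 at 1.88 Å (bond order 0.79), O1-H9 at 0.96 Å (0.86), C9-H9 at 2.43 Å (0.00).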